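What does this step do to its atoms, and what barrier comes with it?

Read the groups off the drawing: in `C[S:3][O:5][C@H:9](C)[C:4]#[C:8]c1cccnc1>>C[S@@:3](=[O:5])[C:8](c1cccnc1)=[C:4]=[CH:9]C` a methyl group sits on S3, a methyl group and a hydrogen sit on C9, and a pyridine ring, attached meta to its nitrogen, sits on C8. As drawn, from left to right, this step is a [2,3]-sigmatropic rearrangement of a propargylic sulfenate to an allenyl sulfoxide.

In the reactant, S3 is singly bonded to O5, O5 to the stereocentre C9, and C9 to C4, and C4 is triply bonded to C8. C9-O5 breaks and C8-S3 forms. At the saddle point the reacting atoms S3, O5, C9, C4 and C8 form a ring of five atoms. The product is new in two places: S3 now bears O5 through a double bond, beside C8 and its methyl group, and C8, C4 and C9 make up an allene, with double bonds at C8-C4 and C4-C9. The stereocentre is now drawn at S3.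

On geometries from B3LYP-D3(BJ)/def2-SVP throughout: electronic energies in the gas phase, with barriers from the reactant at its lowest located minimum. At B3LYP/def2-SVP this step's barrier is 23.0 kcal/mol, at B3LYP-D3(BJ)/def2-SVP 20.2 kcal/mol: a move by -2.8 kcal/mol. In its class the 138 steps computed alike have a median move of -2.6 kcal/mol; eight of ten are found in the span from -3.9 kcal/mol to -0.5 kcal/mol: this step lies inside that span. For a next step computed alike, put the B3LYP-D3(BJ)/def2-SVP barrier at the B3LYP/def2-SVP barrier plus the class's median, allowance 2.1 kcal/mol: the sum lay that near in eight of ten or more of the steps counted. The bare distance between this step's two barriers is 2.8 kcal/mol; after the median is added the sum, 20.4 kcal/mol, stands 0.2 kcal/mol away, within the allowance. The 138 steps counted include this step.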